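What sits on the reacting atoms? In `[CH2:2]=[N+:8]=[N-:1]` the carbon C2 carries two hydrogens and is joined to N8, which is joined to the end nitrogen N1. In `[CH:5]#[C:7]C(OC)OC` the triple bond runs between C5, which bears one hydrogen, and C7, which bears a carbon holding two methoxy groups. As drawn, the step runs `[CH2:2]=[N+:8]=[N-:1].COC(OC)[C:7]#[CH:5]>>COC(OC)[C:7]1=[CH:5][CH2:2][N:8]=[N:1]1`. As drawn, from left to right, this step is a 1,3-dipolar cycloaddition of a diazo compound to an alkyne. In `COC(OC)[C:7]1=[CH:5][CH2:2][N:8]=[N:1]1` C2-C5 and N1-C7 are new bonds, and C7, C5, C2, N8 and N1 make a ring of five atoms.

How high should the saddle point lie, judging from these groups alone? The forecaster reasoned that the acetal group would withdraw only weakly by induction and would have no conjugation to offer. The alkyne should then behave like a slightly activated terminal alkyne. The forecaster thought the diazo partner would be a small, reactive dipole with a small orbital gap to the alkyne. An alkyne should also cost a little more than the corresponding alkene, since a triple bond would be less polarizable.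

And how much energy should the ring give back? The forecaster reasoned that two pi bonds would be traded for two sigma bonds. The ring and the lost stabilisation of the diazo group should both exact a price. The forecaster concluded that the gain from the sigma bonds would outweigh those costs.

Before a number can answer either question, its terms must be fixed. Unless the sentence names something else, read every energy as electronic energy at ωB97M-V/def2-TZVP on geometries from B3LYP-D3(BJ)/def2-SVP in the gas phase and every barrier as measured from the separated molecules. The calculation gives a barrier of 14.9 kcal/mol at ωB97M-V/def2-TZVP//B3LYP-D3(BJ)/def2-SVP in the gas phase, in electronic energy, above the separated molecules. The blind forecast of 14.0 kcal/mol for the barrier in electronic energy above the separated molecules at ωB97M-V/def2-TZVP//B3LYP-D3(BJ)/def2-SVP in the gas phase turned out 0.9 kcal/mol too low, which counts as a hit.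

From which point should that climb be counted? The two partners also meet in a complex at the reactant end of the path. From that minimum the calculation finds a barrier of 19.4 kcal/mol at ωB97M-V/def2-TZVP//B3LYP-D3(BJ)/def2-SVP in the gas phase, in electronic energy, above the complex of the two partners. How far apart do the two zeros lie on the level of the geometries? Counted from the complex of the two partners the barrier in electronic energy at B3LYP-D3(BJ)/def2-SVP in the gas phase is 6.5 kcal/mol higher than counted from the separated molecules. One caution: in a basis of this size each partner borrows the other's basis functions once the two are close, which lowers the complex and the transition state by a few kcal/mol against the separated molecules (basis-set superposition).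

Does the method matter once the structures are frozen? That has to be asked next. The barrier in electronic energy above the separated molecules in the gas phase, always with the saddle point and the minima on both sides as optimised at B3LYP-D3(BJ)/def2-SVP, comes to 11.5 kcal/mol at B3LYP-D3(BJ)/def2-SVP, 14.8 kcal/mol at B3LYP/6-31G(d), 16.1 kcal/mol at M06-2X/def2-TZVP and 14.9 kcal/mol at ωB97M-V/def2-TZVP. Each shift can be read against the level of the geometries. From B3LYP-D3(BJ)/def2-SVP to B3LYP/6-31G(d)//B3LYP-D3(BJ)/def2-SVP the barrier, counted from the separated molecules, rises by 3.3 kcal/mol; both barriers are in electronic energy in the gas phase. Likewise, from B3LYP-D3(BJ)/def2-SVP to M06-2X/def2-TZVP//B3LYP-D3(BJ)/def2-SVP the barrier, counted from the separated molecules, rises by 4.6 kcal/mol; both barriers are in electronic energy in the gas phase.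

What of a surrounding medium? The barrier, counted from the separated molecules, moves by 0.8 kcal/mol on the way from the gas phase into a conductor-like polarizable continuum model of acetonitrile, at B3LYP-D3(BJ)/def2-SVP, in electronic energy: the two values count as about the same. Next, the barrier, counted from the separated molecules, moves by 0.3 kcal/mol on the way from the gas phase into the SMD (solvation model based on density) continuum model of acetonitrile, at B3LYP-D3(BJ)/def2-SVP, in electronic energy: the two values count as about the same. For the other medium, the barrier, counted from the separated molecules, moves by 0.5 kcal/mol on the way from the gas phase into a conductor-like polarizable continuum model of toluene, at B3LYP-D3(BJ)/def2-SVP, in electronic energy: the two values count as about the same. Finally, the barrier, counted from the separated molecules, moves by 0.5 kcal/mol on the way from the gas phase into the SMD (solvation model based on density) continuum model of toluene, at B3LYP-D3(BJ)/def2-SVP, in electronic energy: the two values count as about the same.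

Where does the step lead? The path shows a -49.2 kcal/mol reaction energy at B3LYP-D3(BJ)/def2-SVP in the gas phase, in electronic energy, between the minima at the two ends of the path. The step has a -53.2 kcal/mol reaction energy at ωB97M-V/def2-TZVP//B3LYP-D3(BJ)/def2-SVP in the gas phase, in electronic energy, between the minima at the two ends of the path. The calculation records a -58.7 kcal/mol reaction energy at ωB97M-V/def2-TZVP//B3LYP-D3(BJ)/def2-SVP in the gas phase, in electronic energy, between the separate, relaxed molecules of the two sides. The blind forecast of -46.0 kcal/mol for the reaction energy in electronic energy between the separate, relaxed molecules of the two sides at ωB97M-V/def2-TZVP//B3LYP-D3(BJ)/def2-SVP in the gas phase turned out 12.7 kcal/mol too high.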